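I start with what is drawn. The hydrogen member is `C[C-:2]=[N+:5]=[CH:6]/[CH:3]=[CH:8]/C`. The hydroxy member is `C[C-:2]=[N+:5]=[C:6](O)/[CH:3]=[CH:8]/C`. Both chains carry a methyl group on C2 and a methyl group on C8. I read the chain as C2, N5, C6, C3, C8. C2 bears the formal negative charge and N5 the positive one. The products are `C[C:2]1=[N:5][CH:6]=[CH:3][CH:8]1C` and `C[C:2]1=[N:5][C:6](O)=[CH:3][CH:8]1C`. The two ends of the chain join, so a ring of five atoms closes. C8-C2 forms. C8-C3 drops to a single bond. C6-C3 rises to a double bond. C6-N5 drops to a single bond.

Now the one change. C6 carries a hydrogen in one member and a hydroxy group in the other. C6 is a ring atom. It sits between N5 and C3, and both of its bonds inside the ring change. It is not an end of the new bond.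

What is open? How high is each barrier? How far has the new bond come at each saddle point? Where does each step end?

I need a convention for energies: energies are given in electronic energy at ωB97M-V/def2-TZVP//B3LYP-D3(BJ)/def2-SVP in the gas phase, unless something else is named, and a barrier is counted from the minimum at the reactant end of the path. On the barrier, the calculation gives that going from the hydrogen member to the hydroxy member lowers the barrier in electronic energy above the minimum at the reactant end of the path at ωB97M-V/def2-TZVP//B3LYP-D3(BJ)/def2-SVP in the gas phase by 3.3 kcal/mol, from 10.0 kcal/mol to 6.7 kcal/mol.

Next I look at the two transition states. A note on terms: bond orders are Wiberg bond orders in the IAO basis, at B3LYP-D3(BJ)/def2-SVP. The bond I ask about is C8-C2, the only one drawn new. By the calculation, the share of its change in bond order that C8-C2 has made at the transition state of the hydrogen member, 25%, and that at the transition state of the hydroxy member, 23%, are about the same. On the position along the path, the calculation finds that the transition state is early in both members.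

Then the end of the step. By the calculation, the reaction energy in electronic energy between the minima at the two ends of the path at ωB97M-V/def2-TZVP//B3LYP-D3(BJ)/def2-SVP in the gas phase for the hydroxy member, -54.5 kcal/mol, is lower than that for the hydrogen member, -48.9 kcal/mol.

I finish with a second pair of barriers. For one member the calculation gives a 13.1 kcal/mol barrier in electronic energy above the minimum at the reactant end of the path at B3LYP-D3(BJ)/def2-SVP in the gas phase for the hydrogen member. For the other it gives an 8.5 kcal/mol barrier in electronic energy above the minimum at the reactant end of the path at B3LYP-D3(BJ)/def2-SVP in the gas phase for the hydroxy member.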